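The ethyl member: `CCC(=O)[N-:5][N+:1](C)=[CH2:3].N#CC[C:7]#[CH:2]>>CCC(=O)[N:5]1[N:1](C)[CH2:3][CH:2]=[C:7]1CC#N`. The trifluoromethyl member: `C[N+:1](=[CH2:3])[N-:5]C(=O)C(F)(F)F.N#CC[C:7]#[CH:2]>>C[N:1]1[CH2:3][CH:2]=[C:7](CC#N)[N:5]1C(=O)C(F)(F)F`.

One class holds both reactions shown: taken from left to right as drawn, either one is a 1,3-dipolar cycloaddition of an azomethine imine to an alkyne.

Same in both: the alkyne on the left-hand side, with a triple bond between C2 and C7, a hydrogen on C2 and a cyanomethyl group on C7. Its partner on the left-hand side is an azomethine imine. C3 is a methylene end, double-bonded to N1; N1 carries a methyl group and the formal plus charge; N5, bonded to N1, carries the formal minus charge and an acyl group. The right-hand side is one neutral molecule, built around a five-membered ring of two nitrogens and three carbons.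

Now the bonds. C3-C2 forms and N5-C7 forms, which closes the ring. C3-N1 drops to a single bond. C2-C7 is triple on the left-hand side and double on the right-hand side. No pair of bonded atoms comes apart; what is gone is the pair of formal charges on N1 and N5.

The one group that changes sits on the carbonyl carbon of the acyl unit: ethyl in the ethyl member, trifluoromethyl in the trifluoromethyl member. It is neither on an atom whose bonds change nor next to one: on the left-hand side, the carbonyl carbon stands between it and N5. On the right-hand side, N5 is a ring atom, and the carbonyl carbon stands between the group and N5, outside the ring.

What is compared throughout is the electronic reaction energy at B3LYP-D3(BJ)/def2-SVP; lower means more negative or less positive, and a lower member is named only where the two differ by more than 1.0 kcal/mol; the four numbers rest on the structures optimised in the gas phase; either member's reaction energy is a difference between the separate, relaxed molecules of the two sides: right-hand side less left-hand side.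

The ethyl member's reaction energy in the gas phase amounts to -69.3 kcal/mol, the trifluoromethyl member's to -63.9 kcal/mol: the ethyl member is lower in reaction energy by 5.4 kcal/mol.

The ethyl member has a reaction energy of -63.0 kcal/mol in a conductor-like polarizable continuum model of acetonitrile, the trifluoromethyl member one of -57.3 kcal/mol, so that the ethyl member lies 5.7 kcal/mol lower.

The difference, the trifluoromethyl member's reaction energy less the ethyl member's, is what a formal exchange would cost or give: the trifluoromethyl member's reaction forwards together with the ethyl member's backwards.

On going from the gas phase to the conductor-like model of acetonitrile the reaction energy of the ethyl member shifts by +6.3 kcal/mol, the one of the trifluoromethyl member by +6.6 kcal/mol; that takes the difference from +5.4 kcal/mol to +5.7 kcal/mol: a change of 0.3 kcal/mol.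

In this class, where 79 pairs of 92 reactions are counted, by size, reaction energies shift by 5.1 kcal/mol in the median and differences change by 0.7 kcal/mol; eight in ten differences change by no more than 1.6 kcal/mol; of 55 pairs with a lower member in the gas phase, that member is still the lower in the conductor-like model of acetonitrile in 52, the other one in none, and the call is too close in 3; this pair is part of that count.

For one more pair from the class, take the difference in the conductor-like model of acetonitrile to be its value in the gas phase: within 1.6 kcal/mol of that value eight times out of ten; of the 55 ranked pairs the ranking survives in 52; the 0.7 kcal/mol of a difference compares with 5.1 kcal/mol for a reaction energy on its own: at least double; agreement between the two settings is counted; the accuracy of the continuum model is a separate matter.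

In this pair the difference changes by 0.3 kcal/mol, within the rule's 1.6 kcal/mol; and the ethyl member keeps the lower reaction energy from the gas phase to the conductor-like model of acetonitrile.

How often such an estimate holds was counted on some computed cases of the class; for further cases it may hold less often.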